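In `CC(C)O[C@H:3]1[CH:7]=[C:9](C(F)(F)F)[O:8]1>>CC(C)O/[CH:3]=[CH:7]/[C:9](C(F)(F)F)=[O:8]`, the reactant is a four-membered ring of C3, C7, C9 and O8 with two groups attached: an isopropoxy group on C3, which also carries one hydrogen, and a trifluoromethyl group on C9. C7 is bonded to C3 by a single bond and to C9 by a double bond, and O8 links C3 to C9. In the product the same four atoms form an open chain, with the isopropoxy group still on C3 and the trifluoromethyl group still on C9. O8-C3 breaks. C7-C3 rises to a double bond, C9-C7 drops to a single bond, and O8-C9 rises to a double bond. As drawn, from left to right, this step is a four-electron ring opening of a 2H-oxete.

The saddle point of this step and the minima on both sides were optimised at B3LYP-D3(BJ)/def2-SVP, and each further level discussed here is a single point on those structures. What barrier separates the ring from the open chain at the level of the optimisation, and what reaction energy goes with it? What do the two quantities read at the other levels? How far does the barrier at each level lie from the barrier at the geometry's own level? This discussion sets the levels side by side for this one saddle point and passes no judgment on which of them is right.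

The level is B3LYP-D3(BJ)/def2-SVP in the gas phase and the energies are given in electronic energy, unless something else is named; a barrier is counted from the reactant at its lowest located minimum. The calculation finds a 6.9 kcal/mol barrier above the reactant at its lowest located minimum, in electronic energy at B3LYP-D3(BJ)/def2-SVP in the gas phase for the opening of the ring. The step as a whole carries a -31.8 kcal/mol reaction energy between the reactant and the product, each at its lowest located minimum, in electronic energy at B3LYP-D3(BJ)/def2-SVP in the gas phase.

The next level leaves out the dispersion term and alters nothing else. The opening of the ring here has a 7.4 kcal/mol barrier above the reactant at its lowest located minimum, in electronic energy at B3LYP/def2-SVP//B3LYP-D3(BJ)/def2-SVP in the gas phase. For the step as a whole there stands a -31.6 kcal/mol reaction energy between the reactant and the product, each at its lowest located minimum, in electronic energy at B3LYP/def2-SVP//B3LYP-D3(BJ)/def2-SVP in the gas phase. At B3LYP-D3(BJ)/def2-SVP, in electronic energy, the D3(BJ) dispersion term moves the barrier, counted from the reactant at its lowest located minimum, by 0.5 kcal/mol, which counts as about the same.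

One further level remains. The opening of the ring here has an 8.6 kcal/mol barrier above the reactant at its lowest located minimum, in electronic energy at PBE0-D3(BJ)/def2-TZVP//B3LYP-D3(BJ)/def2-SVP in the gas phase. For the step as a whole there stands a -27.7 kcal/mol reaction energy between the reactant and the product, each at its lowest located minimum, in electronic energy at PBE0-D3(BJ)/def2-TZVP//B3LYP-D3(BJ)/def2-SVP in the gas phase. With B3LYP-D3(BJ)/def2-SVP as the reference, PBE0-D3(BJ)/def2-TZVP//B3LYP-D3(BJ)/def2-SVP gives a barrier, counted from the reactant at its lowest located minimum, that is 1.7 kcal/mol higher, in electronic energy in the gas phase.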